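Notes to self on a ring opening by water. What the forecaster could see: the drawn structures, the list of bonds that change, the method and the medium. What it could not see: any number from the calculation.

The step itself is `C[C:6]1(C)NC(O)(O)[C:4]1=O.[OH2:3]>>C[CH:6](C)NC(O)(O)[C:4](=O)[OH:3]`. The reactant `C[C:6]1(C)NC(O)(O)[C:4]1=O` is a four-membered ring made of C6, the nitrogen, the carbon with two hydroxyl groups and the carbonyl carbon C4. C6 also carries two methyl groups. The other reactant is water, `[OH2:3]`. Between reactant and product pictures, four bonds change. C6-C4 breaks, which opens the ring. O3-H3 breaks in the water. C4-O3 forms, and C4 becomes the carbon of a carboxylic acid group. C6-H3 forms. The four reacting atoms make a ring of four at the transition state, and the product is one molecule, `CC(C)NC(O)(O)C(=O)O`.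

Now the forecast. The forecaster reasoned that C4 should take up the water oxygen readily. It thought that putting the hydrogen on C6 would be the costly part, since carbon should be a poor place to receive a hydrogen from water. The forecaster judged that the product should be clearly more stable than the reactants. It reasoned that the tight four-centre arrangement would nevertheless force two bonds to break at once, and that the opening of the small ring would help only to a limited degree. A barrier above those of ordinary hydrolyses was expected. For the geometry, the forecaster pictured a clearly stretched carbon-carbon bond, and it thought the oxygen-hydrogen bond would be only moderately stretched. On position, the forecaster argued that a product-favouring energy balance and a heavy share of bond breaking should pull in opposite senses, so it expected a transition state in the middle.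

Next, the calculation, geometry before energies. The saddle point shows 1.52 Å for C6-H3 and 1.80 Å for C4-O3 and 1.20 Å for O3-H3 and 2.07 Å for C6-C4 at the transition state. A word on definitions before the electronic picture: the bond orders are of Wiberg's kind, in the IAO basis and the charges are IAO charges, at B3LYP-D3(BJ)/def2-SVP on the data set's geometries. On the ring bond against each of the two new bonds: C6-C4 is further along than C6-H3 at the transition state, and at the transition state, C4-O3 is less advanced than C6-C4. On the whole set: the four forming and breaking bonds have made 47% of their change in bond order on average at the transition state. The charges at the two carbon atoms come out as 0.39 e on C4 and -0.04 e on C6.

For the energies, the convention: barriers are counted from the separate reactants, each as the data set optimised it on its own; unless something else is named they are given in electronic energy, in the gas phase, at B3LYP-D3/TZVP. The RGD1 data set gives the energies, at B3LYP-D3/TZVP; ours, on the set's geometries, are the bond orders and charges, at B3LYP-D3(BJ)/def2-SVP; the set assigned the saddle point to this reaction with a trained classifier, and it reports no path followed from it at a DFT level. The calculation gives a barrier of 53.8 kcal/mol in electronic energy at B3LYP-D3/TZVP in the gas phase (above the separate reactants, each as the data set optimised it on its own). For the two sides it gives a reaction energy of -32.4 kcal/mol in electronic energy at B3LYP-D3/TZVP in the gas phase (between the molecules of the two sides, each as the data set optimised it on its own). For the way back the calculation gives a reverse barrier in electronic energy at B3LYP-D3/TZVP in the gas phase (above the product as the data set optimised it on its own) that comes to 86.2 kcal/mol.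

Verdicts, item by item. On the height: the blind forecast of 52.0 kcal/mol for the barrier in electronic energy at B3LYP-D3/TZVP in the gas phase (above the separate reactants, each as the data set optimised it on its own) was 1.8 kcal/mol too low, which counts as a hit. On the water bond: the blind forecast of 1.25 Å for O3-H3 at the transition state was 0.05 Å too long, which counts as a hit. On the ring bond: the forecast of 2.05 Å for C6-C4 was 0.02 Å too short, which counts as a hit. On the position of the saddle point: the blind forecast that the transition state would be central holds: the saddle point is central.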